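Student: What happens when the isopropyl radical meets this substrate?

Tutor: How far apart do the two reacting carbons stand at the top of the barrier, and how high is that barrier? Begin with the drawing: `c1ccccc1C1(c2ccccc2)OC([C:5](=[CH2:2])[C@H]1C(=O)OCC)=O.C[CH:4]C>>[C:5]1(C(=O)OC([C@@H]1C(OCC)=O)(c1ccccc1)c1ccccc1)[CH2:2][CH:4](C)C`. In kind, the step is an attack of a carbon radical at the methylene carbon of an alkene that bears a carbonyl group.

Look at the substrate. It carries a five-membered ring holding one oxygen atom. Ring atom C5 is joined to the methylene carbon C2 by a double bond, and C2 bears two hydrogens. One ring neighbour of C5 is a carbonyl carbon, which is bonded to the ring oxygen. The other ring neighbour bears the ester group, and the next ring atom carries two phenyl groups. In the isopropyl radical, C4 holds the unpaired electron, along with two methyl groups and one hydrogen.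

Which bonds change? One bond forms, C2-C4. The C2-C5 double bond becomes a single bond, and in the product C5 holds the unpaired electron. Nothing breaks as drawn.

Two questions stay open: how close is C4 to C2 at the saddle point, and how much has C2-C5 stretched there? In the reactant, the calculation gives C2-C5 measuring 1.32 Å at the path's reactant end. The transition state shows a C2-C4 length of 2.38 Å in the transition structure beside C2-C5 at 1.34 Å at the saddle. In the product, the computed structure shows C2-C4 measuring 1.55 Å at the end of the path and a C2-C5 distance of 1.48 Å at the product end of the path.

What does reaching that transition state cost? A neural network potential named OrbMol v2 supplied the coordinates and energies. Now the energies: gas-phase electronic energy is meant, measured from the complex of the two partners. In the calculation, the addition of C4 to C2 has a 2.0 kcal/mol barrier. Where does the step come out? For the whole step, the computed value is a -30.8 kcal/mol reaction energy from one end of the path to the other. One arrangement and conformer of the partners was followed, and a lower one may exist. The potential was fitted to ωB97M-V with def2-TZVPD.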